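The bonds that have to be made and broken are named by the atom labels of the reaction as drawn: `[CH2:1]=[N+:5]=[N-:8].CC(C)(C)/[CH:2]=[CH:9]/[N+](=O)[O-]>>CC(C)(C)[C@@H:2]1[CH2:1][N:5]=[N:8][C@H:9]1[N+](=O)[O-]`. The step drawn here, read from left to right, is a 1,3-dipolar cycloaddition of a diazo compound to an alkene. The diazo compound, `[CH2:1]=[N+:5]=[N-:8]`, is a chain of three atoms: C1, a carbon bearing two hydrogens, is double-bonded to N5, which carries a formal positive charge, and N5 is double-bonded to the terminal N8, which carries a formal negative charge. The alkene, `CC(C)(C)/[CH:2]=[CH:9]/[N+](=O)[O-]`, has a carbon-carbon double bond between C2 and C9, and each of these carbons bears one hydrogen. A tert-butyl group stands on C2 and a nitro group on C9, and the two groups are drawn trans across the double bond. Two new bonds join the molecules. C1-C2 forms between the diazo carbon and the carbon bearing the tert-butyl group. N8-C9 forms between the terminal nitrogen and the carbon bearing the nitro group. The chain thus bonds through its two ends, and N5 gains no new neighbour. C1-N5 drops to a single bond. C2-C9 drops to a single bond. N5-N8 is drawn as a double bond on each side of the arrow. No bond is drawn as broken outright, and no atom leaves. The nitro group takes part in neither new bond. The product, `CC(C)(C)[C@@H:2]1[CH2:1][N:5]=[N:8][C@H:9]1[N+](=O)[O-]`, holds a new five-membered ring running through C1, N5, N8, C9 and C2, and N5 and N8 now carry no formal charge. C1 is a ring carbon with two hydrogens, C2 bears the tert-butyl group and one hydrogen, and C9 bears the nitro group and one hydrogen; C2 and C9 are drawn as stereocentres of defined configuration. In this class two molecules meet at the saddle point; level, geometries and harmonic frequencies: B3LYP-D3(BJ)/def2-SVP, gas phase; both barriers count from the separated molecules. Vibrations keep half a quantum each even at absolute zero: the zero-point energy; its change on the way to the saddle point goes into the barrier. The barrier goes from 7.6 kcal/mol in electronic energy to 9.6 kcal/mol with zero-point energy: by +2.0 kcal/mol. In the 641 reactions counted for this class the median correction is +1.6 kcal/mol, four in five from +1.2 kcal/mol to +2.0 kcal/mol. Adding 1.6 kcal/mol to the electronic barrier of each of these reactions gave the one with zero-point energy to within 0.4 kcal/mol in at least four cases in five: the margin to keep. Here: 9.2 kcal/mol by the sum, 9.6 kcal/mol by the calculation: 0.4 kcal/mol apart, inside the margin.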